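Start with the ester as drawn, `C[C:8](=[O:4])[O:9][C@H:5](C(F)(F)F)[CH2:6]C#N`. Besides C6, C5 carries a hydrogen, the trifluoromethyl group and the acetate oxygen O9. Next door, C6 carries the cyano group and the hydrogen H6. O9 is joined to the carbonyl carbon C8, and C8 also bears the carbonyl oxygen O4, so a chain runs from O4 through C8, O9 and C5 to C6, where H6 sits. The second reactant, `C[C:8](=[O:4])[O:9][C@H:5]([CH2:6]C#N)C(F)(F)F`, is the same ester drawn with the opposite hand at C5. The two are mirror images, and the hand drawn is arbitrary: either enantiomer can take either of the paths that follow.

The first path is drawn as `C[C:8](=[O:4])[O:9][C@H:5](C(F)(F)F)[CH2:6]C#N>>C[C:8]([OH:4])=[O:9].N#C/[CH:6]=[CH:5]\C(F)(F)F`, and the second as `C[C:8](=[O:4])[O:9][C@@H:5](C(F)(F)F)[CH2:6]C#N>>C[C:8]([OH:4])=[O:9].N#C/[CH:6]=[CH:5]/C(F)(F)F`. On either path H6-O4 forms, while H6-C6 breaks and C5-O9 breaks. C6-C5 rises to a double bond, O9-C8 rises to a double bond and C8-O4 drops to a single bond. Acetic acid, `CC(=O)O`, leaves on both paths. The bonds are the same, and the fork lies in the alkene: the Z-alkene path gives `N#C/[CH:6]=[CH:5]\C(F)(F)F`, and the E-alkene path gives `N#C/[CH:6]=[CH:5]/C(F)(F)F`. In the Z-alkene the cyano group on C6 and the trifluoromethyl group on C5 stand on the same side of the new double bond; in the E-alkene they stand on opposite sides.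

The forecaster reasoned that the two reactants would have identical energies, and it reasoned that the whole difference would lie in the two transition states. The forecaster reasoned that the Z-alkene path would push the broad trifluoromethyl group and the cyano group toward each other. It thought that this closeness would cost room and also electrostatic energy, with two dipoles roughly aligned and nothing to screen them. The forecaster expected that the E-alkene path would avoid all of this and would have the lower barrier. The forecaster reasoned that the slim cyano group would limit the gap, and it guessed a figure for that gap.

Energies are given in electronic energy at ωB97M-V/def2-TZVP//B3LYP-D3(BJ)/def2-SVP in the gas phase and a barrier is counted from the reactant at its lowest located minimum, unless something else is named. On the two barriers: the blind forecast that the E-alkene path would have the lower barrier holds: the barrier in electronic energy above the reactant at its lowest located minimum at ωB97M-V/def2-TZVP//B3LYP-D3(BJ)/def2-SVP in the gas phase on the E-alkene path, 46.9 kcal/mol, is lower than that on the Z-alkene path, 48.9 kcal/mol. The blind forecast of 2.0 kcal/mol for the gap by which the E-alkene path would lie below the other, both barriers taken in electronic energy above the reactant at its lowest located minimum at ωB97M-V/def2-TZVP//B3LYP-D3(BJ)/def2-SVP in the gas phase, came out exactly right, which counts as a hit.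

In the calculation, the barrier in electronic energy above the reactant at its lowest located minimum at ωB97M-V/def2-TZVP//B3LYP-D3(BJ)/def2-SVP in the gas phase of the E-alkene path lies 2.0 kcal/mol below that of the Z-alkene path. The E-alkene path is favoured over the Z-alkene path, of the paths computed. At the product end, the Z-alkene path has a reaction energy on the Z-alkene path of 20.9 kcal/mol in electronic energy between the separate, relaxed molecules of the two sides at ωB97M-V/def2-TZVP//B3LYP-D3(BJ)/def2-SVP in the gas phase. The E-alkene path has a reaction energy on the E-alkene path of 18.6 kcal/mol in electronic energy between the separate, relaxed molecules of the two sides at ωB97M-V/def2-TZVP//B3LYP-D3(BJ)/def2-SVP in the gas phase. Side by side, the reaction energy in electronic energy between the separate, relaxed molecules of the two sides at ωB97M-V/def2-TZVP//B3LYP-D3(BJ)/def2-SVP in the gas phase on the Z-alkene path, 20.9 kcal/mol, is higher than that on the E-alkene path, 18.6 kcal/mol.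

Next come the transition states themselves. At each one the reacting atoms form a ring of six atoms, running through O4, H6, C6, C5, O9 and C8. For what comes now, by bond order is meant the Wiberg bond order in the IAO basis, by charge the IAO charge, at B3LYP-D3(BJ)/def2-SVP. The transition state is central in both paths.

Take the hydrogen in transit: at the Z-alkene transition state, H6-C6 and H6-O4 are about equally far along. Against the leaving oxygen, at the Z-alkene transition state, H6-O4 is further along than C5-O9, and at the Z-alkene transition state, H6-C6 is further along than C5-O9.

Now the other path: H6-C6 and H6-O4 are about equally far along at the E-alkene transition state. Against the leaving oxygen, H6-O4 is further along than C5-O9 at the E-alkene transition state, and H6-C6 is further along than C5-O9 at the E-alkene transition state.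

Set side by side, the two paths are about the same in the H6-O4 distance, the H6-C6 distance, the C5-O9 distance, the charge on H6, the charge on C6, the charge on C5, the charge on O9 and the charge on O4, all at the transition state.

One last check on the barriers: the barrier in electronic energy above the reactant at its lowest located minimum at B3LYP-D3(BJ)/def2-SVP in the gas phase on the E-alkene path, 43.0 kcal/mol, is lower than that on the Z-alkene path, 44.9 kcal/mol.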